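Question: for the ring closure `C=C([N:1]=C)[C:2](CO)=[CH2:8]>>C=C1[N+:1](=C)[CH2:8][C-:2]1CO`, how high is the barrier when the same stationary points are evaluated at several levels of theory?

Answer. Start with the groups around the reacting atoms in `C=C([N:1]=C)[C:2](CO)=[CH2:8]`. N1 is an imine nitrogen: it is doubly bonded to a terminal methylene carbon and singly bonded to a vinylic carbon that carries a terminal methylene group of its own. That vinylic carbon is joined to C2. C2 bears a hydroxymethyl group and is doubly bonded to C8, a terminal methylene carbon. N1 and C8 are thus the two ends of a chain of four atoms.

In the step, C8-N1 forms as a new bond. The chain of four atoms thereby becomes a four-membered ring in the product `C=C1[N+:1](=C)[CH2:8][C-:2]1CO`. C2-C8 drops to a single bond. As drawn, N1 keeps its double bond to the methylene carbon and takes a formal positive charge, while C2, still carrying the hydroxymethyl group, takes a formal negative charge. The exocyclic methylene group on the ring carbon between N1 and C2 is drawn unchanged.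

The saddle point and the minima on both sides of it were optimised at B3LYP-D3(BJ)/def2-SVP in the gas phase; each other level enters as a single point on those structures. Three things are open. How high is the barrier at the level of the geometries? What do the other levels give for it? By how much does each differ from the geometries' own level?

A convention comes before any energy: barriers are counted from the minimum at the reactant end of the path; unless something else is named they are given in electronic energy, in the gas phase, at B3LYP-D3(BJ)/def2-SVP.

For the barriers themselves, keeping the structures of the saddle point and of the minima on both sides as B3LYP-D3(BJ)/def2-SVP gave them, the barrier in electronic energy above the minimum at the reactant end of the path in the gas phase is 59.9 kcal/mol at B3LYP-D3(BJ)/def2-SVP, 59.4 kcal/mol at B3LYP/def2-SVP, 64.7 kcal/mol at M06-2X/def2-TZVP and 64.7 kcal/mol at ωB97M-V/def2-TZVP.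

The reaction energy is a separate matter. The closure to `C=C1[C-](CO)C[N+]1=C` has a reaction energy in electronic energy between the minima at the two ends of the path at B3LYP-D3(BJ)/def2-SVP in the gas phase that comes to 49.4 kcal/mol. Leaving out the dispersion term, the calculation finds a reaction energy in electronic energy between the minima at the two ends of the path at B3LYP/def2-SVP//B3LYP-D3(BJ)/def2-SVP in the gas phase that comes to 48.1 kcal/mol. Next in the order of levels comes a reaction energy in electronic energy between the minima at the two ends of the path at M06-2X/def2-TZVP//B3LYP-D3(BJ)/def2-SVP in the gas phase that comes to 53.0 kcal/mol. The remaining level yields a reaction energy in electronic energy between the minima at the two ends of the path at ωB97M-V/def2-TZVP//B3LYP-D3(BJ)/def2-SVP in the gas phase that comes to 53.7 kcal/mol.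

Now the shifts against the geometries' own level, in the same order. As for dispersion, at B3LYP-D3(BJ)/def2-SVP, in electronic energy, the D3(BJ) dispersion term moves the barrier, counted from the minimum at the reactant end of the path, by 0.5 kcal/mol, which counts as about the same. For the next level, in electronic energy in the gas phase, the change from B3LYP-D3(BJ)/def2-SVP to M06-2X/def2-TZVP//B3LYP-D3(BJ)/def2-SVP raises the barrier, counted from the minimum at the reactant end of the path, by 4.8 kcal/mol. Finally, in electronic energy in the gas phase, the change from B3LYP-D3(BJ)/def2-SVP to ωB97M-V/def2-TZVP//B3LYP-D3(BJ)/def2-SVP raises the barrier, counted from the minimum at the reactant end of the path, by 4.8 kcal/mol.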